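Let us put on the board what the forecaster could see: the two drawn structures, the list of bonds that change, and the question asked. What it could not see is any number from the calculation. The reactant is `[H]/N=[C:2](\OC)[NH:8][CH:4]=[O:3]` and the product is `[H]/N=[C:2](\OC)[O:3]/[CH:4]=[N:8]/[H]`.

We read the drawings together. C2 carries an imine nitrogen, a methoxy group and N8. N8 carries a hydrogen and is bonded to the formyl carbon C4, which is doubly bonded to O3. In the product, C2 sits on O3 and N8 is left as an imine nitrogen on C4. So C2-O3 forms and C2-N8 breaks. Within the formyl unit, N8-C4 rises to a double bond and C4-O3 drops to a single bond. The hydrogen on N8 stays where it is. The reacting atoms C2, N8, C4 and O3 close a ring of four atoms at the transition state.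

Now the forecast. The forecaster pictured O3 attacking C2 from within the molecule while N8 departs. It reasoned that the four-membered ring and the bending of C2 toward a tetrahedral arrangement should make the step costly. The forecaster thought that the lone pairs of the methoxy oxygen and the imine nitrogen would support C2, so that the barrier would be kept from the extreme. It held that the electronic reorganization would meet no prohibition of its own. The forecaster judged that shifts of this kind across an amide linkage should still cost a good deal, and it guessed its barrier from that. On geometry, the forecaster argued that the two partial bonds in so even a ring would stay close to one another in length, with C2-N8 expected to be the slightly longer one. The forecaster concluded that the transition state would be central.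

Then we turn to what the calculation gives, geometry before energy. At the outset we have a C2-N8 distance of 1.42 Å at the reactant end of the path, and when the shift is done we have a C2-O3 distance of 1.39 Å at the product end of the path. Between them, the saddle point shows lengths of 1.85 Å for C2-O3 and 1.94 Å for C2-N8 at the transition state. It carries a single imaginary frequency of 649i cm-1, and of the stretching of the two forming and breaking bonds in the imaginary mode, C2-O3 makes up 49%.

How far have the bonds changed at that point? A word on definitions: bond orders are Wiberg bond orders in the IAO basis and charges are IAO charges, at B3LYP-D3(BJ)/def2-SVP. The calculation gives C2-O3 with a bond order of 0.42 at the transition state and C2-N8 with a bond order of 0.40. The formyl unit shows N8-C4 with a bond order of 1.60 and C4-O3 with a bond order of 1.35. Expressed as progress, C2-O3 has covered 45% of the way to its product bond order, and C2-N8 has covered 61% of the way to its product bond order. As an average, the two forming and breaking bonds have made 53% of their change in bond order on average. As for the shape of the profile, the path runs in one stage.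

The charges come next. On the migrating carbon the calculation gives 0.43 e on C2 at the reactant end of the path and 0.50 e on C2 at the transition state. On the departing nitrogen it gives -0.34 e on N8 at the reactant end of the path and -0.45 e on N8 at the transition state.

Now we need the energies, and with them the convention: energies are given in electronic energy at ωB97M-V/def2-TZVP//B3LYP-D3(BJ)/def2-SVP in the gas phase, unless something else is named, and a barrier is counted from the minimum at the reactant end of the path. Across the methods, on this one geometry the barrier in electronic energy above the minimum at the reactant end of the path in the gas phase comes to 56.5 kcal/mol at B3LYP-D3(BJ)/def2-SVP, 57.0 kcal/mol at M06-2X/def2-TZVP and 55.2 kcal/mol at ωB97M-V/def2-TZVP. For the step as a whole the calculation gives a reaction energy of 16.5 kcal/mol in electronic energy between the minima at the two ends of the path at ωB97M-V/def2-TZVP//B3LYP-D3(BJ)/def2-SVP in the gas phase.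

We go through the guesses one at a time. On the height of the climb: the blind forecast of 36.0 kcal/mol for the barrier in electronic energy above the minimum at the reactant end of the path at ωB97M-V/def2-TZVP//B3LYP-D3(BJ)/def2-SVP in the gas phase came out 19.2 kcal/mol too low. On the new bond: the blind forecast of 1.88 Å for C2-O3 at the transition state came out 0.03 Å too long, which counts as a hit. On the old bond: the forecast of 1.93 Å for C2-N8 came out 0.01 Å too short, which counts as a hit. On the look of the saddle point: the blind forecast that the transition state would be central holds: the transition state is central.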